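The bonds to be made and broken stand in `CC[C:4]1=[CH:3][C@@:6](C)([C:8](C)=O)[CH:5]=[CH:9]1>>CC[C:4]1=[CH:9][CH:5]=[C:6](C)[C@@H:3]1[C:8](C)=O`: C8-C3 forms and C8-C6 breaks. C8 is the carbonyl carbon of the side chain; it starts on C6, the ring carbon that also bears a methyl group, and ends on the neighbouring ring carbon C3. The double bonds of the five-membered ring shift as well: C3-C4 and C9-C5 drop to single bonds, while C6-C5 and C4-C9 rise to double bonds. The step drawn here, read from left to right, is a [1,5]-sigmatropic shift of an acyl group around a cyclopentadiene ring.

A sceptic asks what one figure for the barrier can mean, since a single saddle point can be quoted as several numbers, all correct. Which kind of energy is meant? From which zero is it counted? How far apart do the versions lie?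

The reference has to be fixed before any energy is quoted. Here the level is ωB97M-V/def2-TZVP//B3LYP-D3(BJ)/def2-SVP in the gas phase, energies are told in electronic energy and a barrier is measured from the reactant at its lowest located minimum, save where something else is named. On that footing the step faces a barrier that comes to 22.8 kcal/mol in electronic energy above the reactant at its lowest located minimum at ωB97M-V/def2-TZVP//B3LYP-D3(BJ)/def2-SVP in the gas phase.

What has this figure left out? Zero-point energy is the next thing to check. With that term, the step faces a barrier that comes to 22.1 kcal/mol in electronic energy with zero-point energy above the reactant at its lowest located minimum at ωB97M-V/def2-TZVP//B3LYP-D3(BJ)/def2-SVP in the gas phase. Enthalpy needs its own entry, and here the step faces a barrier that comes to 21.8 kcal/mol in enthalpy above the reactant at its lowest located minimum at ωB97M-V/def2-TZVP//B3LYP-D3(BJ)/def2-SVP in the gas phase. How far does that move reach with the method behind the geometries? Going from electronic energy to enthalpy at B3LYP-D3(BJ)/def2-SVP in the gas phase moves the barrier, counted from the reactant at its lowest located minimum, by 1.0 kcal/mol: the two values count as about the same.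

Free energy is the next kind to ask about. The harmonic treatment gives a barrier that comes to 22.9 kcal/mol in free energy (harmonic, 1 atm) above the reactant at its lowest located minimum at ωB97M-V/def2-TZVP//B3LYP-D3(BJ)/def2-SVP in the gas phase. The low modes need a check of their own, and the other treatment gives a barrier that comes to 22.5 kcal/mol in free energy (low modes after Grimme, 1 atm) above the reactant at its lowest located minimum at ωB97M-V/def2-TZVP//B3LYP-D3(BJ)/def2-SVP in the gas phase.

The standard state is still open. For dissolved species, the standard state of a free energy is the reference concentration at which each species is counted. With that reference, the calculation has a barrier that comes to 22.9 kcal/mol in free energy (harmonic, 1 M) above the reactant at its lowest located minimum at ωB97M-V/def2-TZVP//B3LYP-D3(BJ)/def2-SVP in the gas phase. The low-mode treatment there comes to a barrier that comes to 22.5 kcal/mol in free energy (low modes after Grimme, 1 M) above the reactant at its lowest located minimum at ωB97M-V/def2-TZVP//B3LYP-D3(BJ)/def2-SVP in the gas phase. Going from electronic energy to free energy (low modes after Grimme, 1 M) at B3LYP-D3(BJ)/def2-SVP in the gas phase moves the barrier, counted from the reactant at its lowest located minimum, by 0.3 kcal/mol: the two values count as about the same.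

One question remains: from where is all this counted? One molecule reacts here, so there are no separated partners to count from. The path has its own end point to count from, and that count yields a barrier that comes to 22.8 kcal/mol in electronic energy above the minimum at the reactant end of the path at ωB97M-V/def2-TZVP//B3LYP-D3(BJ)/def2-SVP in the gas phase.

Where does the step lead? The step shows a -1.8 kcal/mol reaction energy in electronic energy between the minima at the two ends of the path at ωB97M-V/def2-TZVP//B3LYP-D3(BJ)/def2-SVP in the gas phase. The step also shows a -2.9 kcal/mol reaction energy in electronic energy between the minima at the two ends of the path at B3LYP-D3(BJ)/def2-SVP in the gas phase.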